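`OC[c:6]1[n:4][n:3][cH:11][n:8][n:9]1.C[C:5]#[CH:2]>>C[C:5]1=[CH:2][C@:6]2(CO)[N:4]=[N:3][C@H:11]1[N:8]=[N:9]2`

`OC[c:6]1[n:4][n:3][cH:11][n:8][n:9]1.[CH:2]#[CH:5]>>OC[C@:6]12[N:4]=[N:3][C@H:11]([N:8]=[N:9]1)[CH:5]=[CH:2]2`

The two reactions drawn here belong to one class: read from left to right, each is a Diels-Alder reaction of an azine with an alkyne.

The one change is on C5 of the alkyne: the methyl member has a methyl group there, and the hydrogen member has a hydrogen. The azine is the same molecule in both reactions, `OC[c:6]1[n:4][n:3][cH:11][n:8][n:9]1`, a six-membered ring of four nitrogens and two carbons. C6 bears a hydroxymethyl group and is bonded to N4 and N9. C11 bears a hydrogen and is bonded to N3 and N8. The alkyne is propyne in the methyl member and ethyne in the hydrogen member, and C2 carries a hydrogen in each.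

Two new bonds form in each reaction, C6-C2 and C11-C5, and no bond breaks outright as drawn. The changed group sits directly on C5, an atom that gains a bond. The C2-C5 triple bond drops to a double bond. In the azine ring, N4-N3 and N9-N8 rise to double bonds, while C6-N4, C6-N9, N3-C11 and N8-C11 drop to single bonds. Each product is a bicycle with C6 and C11 as bridgeheads, joined by three two-atom bridges: N4-N3, N9-N8 and C2-C5. The hydroxymethyl group stays on C6.

Gaps of 1.0 kcal/mol or less are left uncalled; the numbers compared are electronic energies in the gas phase; the zero of both barriers is the separated molecules; no structure is optimised anew for either level: the geometries are those of B3LYP-D3(BJ)/def2-SVP.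

At B3LYP/def2-SVP one finds a barrier of 18.9 kcal/mol for the methyl member and of 17.7 kcal/mol for the hydrogen member; the hydrogen member's is the lower by 1.2 kcal/mol.

For the methyl member the barrier at B3LYP-D3(BJ)/def2-SVP is 10.7 kcal/mol, for the hydrogen member it is 10.7 kcal/mol, alike to the tenth and so too close to call.

The change from B3LYP/def2-SVP to B3LYP-D3(BJ)/def2-SVP moves the methyl member's barrier by -8.2 kcal/mol and the hydrogen member's by -7.0 kcal/mol; the hydrogen member's barrier less the methyl member's makes a gap of -1.2 kcal/mol before the change and of 0.0 kcal/mol after, a move of 1.2 kcal/mol.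

For the 50 pairs counted in this class, which 50 reactions make up, 8.0 kcal/mol is the median size of a barrier's move and 0.9 kcal/mol that of a gap's; eight of ten gaps move by 1.2 kcal/mol or less; of the 28 pairs whose gap is called at B3LYP/def2-SVP, the order at B3LYP-D3(BJ)/def2-SVP is the same in 15, the reverse in none and too close to call in 13; this pair is one of those counted.

When a further pair of the class is taken up, the gap at B3LYP/def2-SVP stands for the gap at B3LYP-D3(BJ)/def2-SVP, give or take 1.2 kcal/mol in eight cases of ten; the barriers themselves move at least twice as far: 8.0 kcal/mol in the median against 0.9 kcal/mol; how true either level is lies outside these numbers.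

The gap of this pair moves by 1.2 kcal/mol, which lies within the 1.2 kcal/mol that covers eight cases of ten; the order of the two is called at B3LYP/def2-SVP and too close to call at B3LYP-D3(BJ)/def2-SVP.

How often such an estimate holds was counted on some computed cases of the class; for further cases it may hold less often.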